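`CCC/[CH:3]=[CH:1]\C.C[C:2](=[O:7])[O:9][OH:8]`

You start, as always, with what the drawing shows. Look at what sits on the reacting atoms. C1 and C3 are joined by a double bond; C1 carries a methyl group, C3 a propyl chain, and each keeps one hydrogen. In the other partner, O8 carries H8 and is bonded to O9; O9 sits on C2, and C2 holds a methyl group and the doubly bonded O7. Here is the reaction as drawn: `CCC/[CH:3]=[CH:1]\C.C[C:2](=[O:7])[O:9][OH:8]>>CCC[C@H:3]1[C@@H:1](C)[O:8]1.C[C:2]([OH:7])=[O:9]`.

As drawn, from left to right, this step is an epoxidation of an alkene by a peracid (the Prilezhaev reaction).

Which bonds must change? C1-O8, C3-O8 and H8-O7 form, while O8-H8 and O8-O9 break. C1-C3 drops to a single bond. On the acid side, C2-O7 drops to a single bond and O9-C2 rises to a double bond. So O8 ends up bridging C1 and C3, and H8 ends up on O7.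

What could one foresee from these structures alone? The forecaster pictured O8 delivered to C1 and C3 at once, through one transition state with no intermediate. It reasoned that the transfer of H8 to O7 would lag behind, so C3-O8 should change before O8-H8. The forecaster judged that the weak peroxide bond should put the transition state early on the path. It reasoned that the two alkyl groups should lower the barrier through electron donation.

Now follow the path from the reactant end. Two conventions come first: unless something else is named, barriers are counted from the complex of the two partners and given in electronic energy, in the gas phase, at B3LYP-D3(BJ)/def2-SVP. Also, by bond order is meant the Wiberg bond order in the IAO basis, by charge the IAO charge.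

Keep your eye on O8 and on H8: at 5% of the stretch of the path in which the bonds change, the electronic energy at B3LYP-D3(BJ)/def2-SVP in the gas phase is 10.0 kcal/mol above the complex of the two partners, with C1-O8 at 2.38 Å (bond order 0.07), C3-O8 at 2.44 Å (0.07), H8-O7 at 1.73 Å (0.10), O8-H8 at 0.99 Å (0.75), O8-O9 at 1.53 Å (0.87).

Where does the transition state lie? The transition state comes at 36% of the stretch of the path in which the bonds change. Look again at the atoms around O8: at 36% of the stretch of the path in which the bonds change, the electronic energy at B3LYP-D3(BJ)/def2-SVP in the gas phase is 16.7 kcal/mol above the complex of the two partners, with C1-O8 at 2.08 Å (bond order 0.29), C3-O8 at 2.16 Å (0.27), H8-O7 at 1.63 Å (0.15), O8-H8 at 1.01 Å (0.72), O8-O9 at 1.83 Å (0.52).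

How high is the climb? The calculation gives a barrier that comes to 26.0 kcal/mol in electronic energy above the complex of the two partners at ωB97M-V/def2-TZVP//B3LYP-D3(BJ)/def2-SVP in the gas phase. The path's own profile has a barrier that comes to 16.7 kcal/mol in electronic energy above the complex of the two partners at B3LYP-D3(BJ)/def2-SVP in the gas phase. The blind forecast of 15.0 kcal/mol for the barrier in electronic energy above the complex of the two partners at B3LYP-D3(BJ)/def2-SVP in the gas phase proved 1.7 kcal/mol too low, which counts as a hit.

The blind forecast that the transition state would be early holds: at the transition state the several forming and breaking bonds stand, on average, at 26% of their change in bond order; under 40% counts as early and over 60% as late, so it is early; the per cent of the stretch measures something else, the place on the way.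

Do the bonds change together or one after the other? Along the path O8-H8 lags behind O8-O9, and along the path O8-H8 lags behind C1-O8. The blind forecast that C3-O8 would change before O8-H8 along the path has the numbers leaning for it: they put C3-O8 ahead, though not by enough on every measure for a firm call. On the shape of the path, the forecast that the path would run in one stage holds: the path has a single stage.

At 36% of the stretch of the path in which the bonds change, the path is not yet at its end: the energy there lies 71.5 kcal/mol above the minimum at the product end of the path. The step comes with a -54.8 kcal/mol reaction energy in electronic energy between the minima at the two ends of the path at B3LYP-D3(BJ)/def2-SVP in the gas phase.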